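Which bonds change when this nitrone meets this imine, and how high is the barrier?

Start with the groups at the reacting atoms in `CC[N+:1](=[CH2:5])[O-:9].C[N:6]=[CH2:3]>>CC[N:1]1[CH2:5][CH2:3][N:6](C)[O:9]1`. An ethyl group sits on N1 of the nitrone, and a methyl group sits on N6 of the imine. The step drawn here, read from left to right, is a 1,3-dipolar cycloaddition of a nitrone to an imine. This way round is one of two ways in which these two partners could add; calculation alone does not settle which way such partners take in an experiment.

In the nitrone, N1 carries the formal positive charge and O9 the formal negative charge, and C5 is a methylene end double-bonded to N1. In the imine, C3 is a methylene end double-bonded to N6. The bond C5-C3 forms between the two carbon ends, and O9-N6 forms between the nitrone oxygen and the imine nitrogen. C5-N1 drops to a single bond, and C3-N6 drops to a single bond. The atoms N1, C5, C3, N6 and O9 make up the five-membered ring of the product, which carries no formal charges, and O9 has a nitrogen on each side.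

The zero of every barrier is the separated molecules; nothing was optimised in a solvent model: the gas-phase geometries are kept, and the energy in such a model is computed on them as they are; all barriers rest on electronic energies from B3LYP-D3(BJ)/def2-SVP. For this step the calculation gives a barrier of 16.2 kcal/mol in a conductor-like polarizable continuum model of acetonitrile and of 14.5 kcal/mol in the SMD (solvation model based on density) continuum model of acetonitrile: the change of model shifts the barrier by -1.7 kcal/mol. Looking at all 65 counted steps of this class, the same change of model shifts the barrier by -1.1 kcal/mol in the median, and by -1.7 kcal/mol to -0.6 kcal/mol in eight of ten; this step does not belong to those counted and lies at the lower edge of that span; like most steps that carry a note of their own, this step was left out of the count. As for a further step of this class, the estimate of the barrier in the SMD model of acetonitrile is the value in the conductor-like model of acetonitrile less 1.1 kcal/mol; that estimate has a margin of 0.6 kcal/mol, the span's greatest distance from the median; the margin speaks of the shift alone and leaves open whether either model is right; more than half of the median shift is margin here (0.6 kcal/mol of 1.1 kcal/mol): the direction carries to a further step, the size much less so. On the present step 16.2 kcal/mol less 1.1 kcal/mol comes out at 15.1 kcal/mol; the barrier computed in the SMD model of acetonitrile is 14.5 kcal/mol, so that 0.6 kcal/mol lies between the two, inside the margin; without the 1.1 kcal/mol of the rule the gap is 1.7 kcal/mol.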